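`C[C:6](=[O:1])[C@H:5](c1ccco1)[SiH3:8]`

Notes to self, one silyl move. Start with the drawing: C5 carries the silyl group, a furan ring and one hydrogen, and its neighbour C6 is a carbonyl carbon with a methyl group and O1.

The step as drawn: `C[C:6](=[O:1])[C@H:5](c1ccco1)[SiH3:8]>>C/[C:6]([O:1][SiH3:8])=[CH:5]/c1ccco1`.

As drawn, from left to right, this step is a 1,3-shift of a silyl group from carbon to oxygen.

Reading the two sides, Si8-O1 forms and Si8-C5 breaks. C5-C6 rises to a double bond, and C6-O1 drops to a single bond.

The forecaster reasoned that C5 would take on carbanion-like character as the silicon moved over. It reasoned that the furan ring should spread that charge, so the climb should be eased. It thought that a silicon with only hydrogens on it should be open to attack by the oxygen. One would still expect a hard climb from stretching a strong silicon-carbon bond with the bond to oxygen only partly made.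

The forecaster expected the step to release energy, since a silicon-oxygen bond should be stronger than a silicon-carbon bond. The forecaster reasoned that a new carbon-carbon double bond conjugated with the furan ring and carrying the oxygen should partly repay the lost carbonyl double bond.

How high is the climb? The convention for these notes: barriers are counted from the reactant at its lowest located minimum; unless something else is named they are given in electronic energy, in the gas phase, at ωB97M-V/def2-TZVP//B3LYP-D3(BJ)/def2-SVP. The calculation finds a 29.8 kcal/mol barrier in electronic energy above the reactant at its lowest located minimum at ωB97M-V/def2-TZVP//B3LYP-D3(BJ)/def2-SVP in the gas phase.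

The blind forecast of 27.0 kcal/mol for the barrier in electronic energy above the reactant at its lowest located minimum at ωB97M-V/def2-TZVP//B3LYP-D3(BJ)/def2-SVP in the gas phase came out 2.8 kcal/mol too low.

The second zero on my list gives a 29.8 kcal/mol barrier in electronic energy above the minimum at the reactant end of the path at ωB97M-V/def2-TZVP//B3LYP-D3(BJ)/def2-SVP in the gas phase.

Next question, the method: the barrier in electronic energy above the reactant at its lowest located minimum in the gas phase, always with the saddle point and the minima on both sides as optimised at B3LYP-D3(BJ)/def2-SVP, comes to 32.5 kcal/mol at B3LYP-D3(BJ)/def2-SVP, 30.6 kcal/mol at B3LYP-D3(BJ)/def2-TZVP, 31.7 kcal/mol at M06-2X/6-31G(d) and 29.8 kcal/mol at ωB97M-V/def2-TZVP.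

Set against the method of the geometries, one shift stands out for the record: in electronic energy in the gas phase, the change from B3LYP-D3(BJ)/def2-SVP to B3LYP-D3(BJ)/def2-TZVP//B3LYP-D3(BJ)/def2-SVP lowers the barrier, counted from the reactant at its lowest located minimum, by 1.9 kcal/mol. The other one to note: in electronic energy in the gas phase, the change from B3LYP-D3(BJ)/def2-SVP to M06-2X/6-31G(d)//B3LYP-D3(BJ)/def2-SVP moves the barrier, counted from the reactant at its lowest located minimum, by 0.8 kcal/mol, which counts as about the same.

Continuum solvent comes last, with two models for each of two solvents. With the first solvent, going from the gas phase to a conductor-like polarizable continuum model of acetonitrile at B3LYP-D3(BJ)/def2-SVP, in electronic energy, moves the barrier, counted from the reactant at its lowest located minimum, by 0.0 kcal/mol, which counts as about the same, and going from the gas phase to the SMD (solvation model based on density) continuum model of acetonitrile at B3LYP-D3(BJ)/def2-SVP, in electronic energy, moves the barrier, counted from the reactant at its lowest located minimum, by 0.5 kcal/mol, which counts as about the same. With the second, going from the gas phase to a conductor-like polarizable continuum model of toluene at B3LYP-D3(BJ)/def2-SVP, in electronic energy, moves the barrier, counted from the reactant at its lowest located minimum, by 0.0 kcal/mol, which counts as about the same, and going from the gas phase to the SMD (solvation model based on density) continuum model of toluene at B3LYP-D3(BJ)/def2-SVP, in electronic energy, moves the barrier, counted from the reactant at its lowest located minimum, by 0.1 kcal/mol, which counts as about the same.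

Now where the step leads. The step ends with a reaction energy in electronic energy between the minima at the two ends of the path at ωB97M-V/def2-TZVP//B3LYP-D3(BJ)/def2-SVP in the gas phase that comes to -10.6 kcal/mol. A second count gives a reaction energy in electronic energy between the separate, relaxed molecules of the two sides at ωB97M-V/def2-TZVP//B3LYP-D3(BJ)/def2-SVP in the gas phase that comes to -10.6 kcal/mol. A third gives a reaction energy in electronic energy between the minima at the two ends of the path at B3LYP-D3(BJ)/def2-SVP in the gas phase that comes to -10.8 kcal/mol.

The blind forecast of -17.0 kcal/mol for the reaction energy in electronic energy between the separate, relaxed molecules of the two sides at ωB97M-V/def2-TZVP//B3LYP-D3(BJ)/def2-SVP in the gas phase came out 6.4 kcal/mol too low.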